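Start at the reactant end of the path, with the two molecules as they are drawn: `c1ccc([N+:1](=[CH2:3])[O-:8])cc1.C[CH:2]=[CH2:5]>>C[C@@H:2]1[CH2:3][N:1](c2ccccc2)[O:8][CH2:5]1`. One partner, `[CH2:3]=[N+:1]([O-:8])c1ccccc1`, has a nitrogen, N1, that carries a phenyl ring and a formal positive charge. N1 is joined by a double bond to the methylene carbon C3 and by a single bond to O8, which bears a formal negative charge. The other partner, `[CH2:5]=[CH:2]C`, has a double bond between C2, which carries the methyl group, and the terminal carbon C5.

As drawn, from left to right, this step is a 1,3-dipolar cycloaddition of a nitrone to an alkene.

What must change can be read off the drawing. The atoms C3, N1 and O8 stand in a row, and the two ends of that row, C3 and O8, each take on a new partner. C3 meets C2 and O8 meets C5, so C3-C2 forms and O8-C5 forms. C3-N1 drops to a single bond, and C2-C5 drops to a single bond. The drawn product carries no formal charges. Its ring has five atoms, in the sequence N1, C3, C2, C5, O8, with the phenyl ring still on N1 and the methyl group still on C2. The transition state on this path is endo.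

Energies and bond orders now come in. Unless something else is named, barriers are counted from the complex of the two partners and given in electronic energy, in the gas phase, at B3LYP-D3(BJ)/def2-SVP. By bond order is meant the Wiberg bond order in the IAO basis.

How far apart do C3 and C2 stand, and O8 and C5, near the reactant end? The point at 1% of the stretch of the path in which the bonds change has an electronic energy at B3LYP-D3(BJ)/def2-SVP in the gas phase of 2.9 kcal/mol above the complex of the two partners, with 2.76 Å for C3-C2 (bond order 0.06), 2.61 Å for O8-C5 (0.06).

The four atoms to watch stay the same, C3 with C2 and O8 with C5. Where does the transition state lie? The transition state comes at 46% of the stretch of the path in which the bonds change. Look at these two pairs of atoms there: the point at 46% of the stretch of the path in which the bonds change has an electronic energy at B3LYP-D3(BJ)/def2-SVP in the gas phase of 10.5 kcal/mol above the complex of the two partners, with 2.18 Å for C3-C2 (bond order 0.38), 2.20 Å for O8-C5 (0.31).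

How high is the climb to that saddle point? The calculation gives a 10.5 kcal/mol barrier at B3LYP-D3(BJ)/def2-SVP in the gas phase, in electronic energy, above the complex of the two partners. Right beside it stands a 14.9 kcal/mol barrier at ωB97M-V/def2-TZVP//B3LYP-D3(BJ)/def2-SVP in the gas phase, in electronic energy, above the complex of the two partners.

How much of their change in bond order have C3-C2 and O8-C5 made at the transition state? The two forming bonds have made 35% of their change in bond order at the transition state, on average: by that measure (under 40% early, over 60% late) it is early; where it lies on the way, in per cent of the stretch, is another measure.

The path runs in one stage.

How much remains? At 46% of the stretch of the path in which the bonds change, the path is not yet at its end: the energy there lies 41.1 kcal/mol above the minimum at the product end of the path. The calculation finds a -30.6 kcal/mol reaction energy at B3LYP-D3(BJ)/def2-SVP in the gas phase, in electronic energy, between the minima at the two ends of the path.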